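The bonds to be made and broken carry their atom labels in the reaction `C=[C:7](C(C)N)[CH2:1][NH2:9]>>[NH2+:9]=[CH-:1].C=[CH:7]C(C)N`. Sorted by what happens to the bonds, this step stands with steps that start from one molecule, from two public data sets, recomputed at one level, in which likewise a carbon-hydrogen bond forms, a carbon-carbon bond breaks, a carbon-hydrogen bond breaks and a carbon-nitrogen single bond becomes a double bond. For the class it counts which bonds change and which of them share an atom, nothing else in the molecule; no member has more than 10 non-hydrogen atoms.

The reactant `C=[C:7]([CH2:1][NH2:9])C(C)N` is an open-chain diamine with five carbons and two amino groups. Its one carbon-carbon double bond runs from a methylene end to C7. C7 carries two further carbons: C1, and a branch carbon that bears a methyl group and an amino group. C1 is a methylene carbon with two hydrogens, one of them H1, and a single bond to N9, the nitrogen of the second amino group. N9 bears two hydrogens. The new C7-H1 bond forms, and C1-H1 breaks. C1-C7 breaks in the same step, which cuts the unit of C1 and N9 off the chain, and C1-N9 rises to a double bond. At the saddle point C1, H1 and C7 form a three-membered ring, and N9 lies outside that ring. The step yields two molecules. In `[CH-:1]=[NH2+:9]`, C1 bears one hydrogen and a formal negative charge, and N9 bears a formal positive charge. In `C=[CH:7]C(C)N`, the former H1 stands on C7 in the place of C1.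

In this class one molecule passes through the saddle point; level, geometries and harmonic frequencies: B3LYP-D3(BJ)/def2-SVP, gas phase; both barriers count from the minimum at the reactant end of the path. The zero-point energy is the vibrational energy left at absolute zero; the saddle point's share less the starting point's is added to the electronic barrier. With zero-point energy the barrier of this step reads 71.9 kcal/mol, in electronic energy 76.6 kcal/mol: they differ by the correction, -4.7 kcal/mol. 89 of this class's steps give a median correction of -5.0 kcal/mol; their middle four fifths span -5.6 kcal/mol to -4.2 kcal/mol; the step told here lies inside that range. An estimate for a further step of the class: its electronic barrier with 5.0 kcal/mol taken off, give or take 0.8 kcal/mol; at least four counted steps in five bear that out. Tried on this step: 76.6 kcal/mol with 5.0 kcal/mol taken off comes to 71.6 kcal/mol; the calculation gives 71.9 kcal/mol: 0.3 kcal/mol off, inside the margin.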